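`CC[S:8]([CH2:3][CH3:6])=[N:9]C(=O)CC#N`

The bonds at stake, H6-N9, H6-C6 and C3-S8, all stand in this drawing: `CC[S:8]([CH2:3][CH3:6])=[N:9]C(=O)CC#N>>[CH2:6]=[CH2:3].CC[S:8][NH:9]C(=O)CC#N`. The step drawn here, read from left to right, is a syn elimination of a sulfilimine over five centres, the nitrogen taking the beta hydrogen, giving an alkene and a sulfenamide. The starting molecule is `CC[S:8]([CH2:3][CH3:6])=[N:9]C(=O)CC#N`. Its sulfur, S8, carries two ethyl groups and a double bond to N9. N9 carries a cyanoacetyl group: a carbonyl carbon bonded to N9, then a methylene carbon, then the cyano group. In the ethyl group that reacts, C3 is the methylene carbon bonded to S8, and C6 is the methyl carbon, with H6 as one of its three hydrogens. Two bonds break, H6-C6 and C3-S8, and one forms, H6-N9. C6-C3 rises to a double bond in the ethene that leaves, `[CH2:6]=[CH2:3]`. The other product is the sulfenamide `CC[S:8][NH:9]C(=O)CC#N`: S8 now bears one ethyl group and a single bond to N9, and N9 bears the former H6, the cyanoacetyl group and S8. In this class one molecule passes through the saddle point; its barriers here are measured from the reactant at its lowest located minimum, at B3LYP-D3(BJ)/def2-SVP, gas phase, on that level's own geometries and harmonic frequencies. The energy that vibrations keep at absolute zero, the zero-point energy, differs between starting point and saddle point: that difference is added to the electronic barrier. The electronic barrier of this step, 25.9 kcal/mol, becomes 22.3 kcal/mol with zero-point energy: the correction amounts to -3.6 kcal/mol. 95 steps counted for the class: a median correction of -3.7 kcal/mol, four in five between -3.9 kcal/mol and -3.5 kcal/mol; this step's correction lies inside that range. The rule to carry over: electronic barrier less 3.7 kcal/mol gives the barrier with zero-point energy, within 0.2 kcal/mol for at least four in five counted steps. The rule's answer for this step is 22.2 kcal/mol, the calculated barrier 22.3 kcal/mol; they part by 0.1 kcal/mol: inside the margin. This step's electronic barrier is better taken from ωB97M-V/def2-TZVP, which on the same geometries gives 37.3 kcal/mol.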